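In `[N-:1]=[N+:2]=[O:9].Clc1ccccc1C[C:8]#[CH:6]>>Clc1ccccc1C[c:8]1[n:1][n:2][o:9][cH:6]1`, two bonds have to be made, O9-C6 and N1-C8, and no bond has to be broken. The step drawn here, read from left to right, is a 1,3-dipolar cycloaddition of nitrous oxide to an alkyne. The left side holds two molecules. Nitrous oxide is a chain of three atoms, N1, N2 and O9, drawn with the double bonds N2-N1 and O9-N2, a formal negative charge on N1 and a formal positive charge on N2. The alkyne has the triple bond C6-C8. C6 is its terminal carbon and carries one hydrogen. C8 carries a methylene group, which links it to a benzene ring with a chlorine atom on the ring carbon next to the point of attachment. The right side holds one molecule, a five-membered ring with the atoms C8, N1, N2, O9 and C6 in that order. The triple bond C6-C8 gives way to a ring bond, and N2-N1 and O9-N2 are ring bonds as well. The product is drawn with no formal charges. Its ring bears the ortho-chlorobenzyl substituent at C8 and a hydrogen at C6. The two levels differ in how the energy is computed, not in the structures: the geometries are those of B3LYP-D3(BJ)/def2-SVP; the energies are electronic, in the gas phase; by reaction energy is meant the difference between the separate, relaxed molecules of the two sides. For this step the calculation gives a reaction energy of -41.9 kcal/mol at M06-2X/def2-TZVP and of -45.3 kcal/mol at ωB97M-V/def2-TZVP; that is a shift of -3.4 kcal/mol. For this class (119 counted steps), shifts run from -3.9 kcal/mol to -3.0 kcal/mol in eight cases of ten, with a median of -3.3 kcal/mol; this step, one of those counted, lies inside that span. For a further step in this class, the reaction energy at ωB97M-V/def2-TZVP is estimated as the one at M06-2X/def2-TZVP less 3.3 kcal/mol, with a margin of 0.6 kcal/mol (how far that span reaches from its median); the margin is on the shift between the two levels alone, not on how accurate either level is. On this step: -41.9 kcal/mol less 3.3 kcal/mol gives -45.2 kcal/mol, against -45.3 kcal/mol at ωB97M-V/def2-TZVP; the two values lie 0.1 kcal/mol apart, inside the margin; if the 3.3 kcal/mol is left out, the gap comes to 3.4 kcal/mol.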